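Notes to self on the addition of an amine to dinitrogen. On seeing the structures, the forecaster thought of dinitrogen as about the most reluctant reaction partner available. It reasoned that the triple bond is very strong and that its nitrogens should accept new bonds poorly. Opening that bond while pushing a hydrogen onto the far nitrogen should therefore cost a great deal, and the forecaster expected a very high barrier. The forecaster judged the amine nitrogen a decent nucleophile, and it thought that this would help only slightly. It also argued that the small ring of reacting atoms would force the hydrogen to travel along a bent path. The forecaster reasoned that the step should run strongly against the energy gradient, since a very strong triple bond would be traded for weaker nitrogen-nitrogen bonds. From that the forecaster concluded that the transition state would look like the product. It pictured the new nitrogen-nitrogen bond as already close to its final length, and it expected the old bond from nitrogen to hydrogen to be substantially stretched.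

Now the structures themselves, so I can find my way back later. The whole labelled reaction is `[H]/N=C\C[NH:9]C.[N:8]#[N:5]>>[H]/N=C\C[N:9](C)/[N:8]=[N:5]\[H]`. For the names, partner A is `[H]/N=C\C[NH:9]C`, which bears H9 and N9, and partner B is `[N:8]#[N:5]`, which bears N5 and N8. Read off the drawing: N9-N8 forms, N5-H9 forms, and N9-H9 breaks. The reacting atoms N9, H9, N5 and N8 close a ring of four atoms at the transition state. The imine group hangs on the methylene carbon next to N9 and appears unchanged on both sides of the arrow.

Geometry comes next. At the start, the amine shows an N9-H9 distance of 1.02 Å at the reactant end of the path. The optimised saddle point has an N9-H9 distance of 1.62 Å at the transition state. On this length, the forecast of 1.35 Å for N9-H9 is 0.27 Å shorter than the calculated value. The hydrogen is meanwhile found with an N5-H9 distance of 1.16 Å, to be set against an N5-H9 distance of 1.04 Å at the product end of the path. Then the heavy-atom contact: the saddle point shows an N9-N8 distance of 1.98 Å at the transition state, whereas the triazene ends with an N9-N8 distance of 1.35 Å at the product end of the path. The blind forecast of 1.55 Å for N9-N8 at the transition state is 0.43 Å shorter than the calculated value.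

What moves along the reaction coordinate? The saddle point carries a single imaginary frequency of 1265i cm-1. Within that mode, of the stretching of the three forming and breaking bonds in the imaginary mode, N9-H9 makes up 71%, and of the stretching of the three forming and breaking bonds in the imaginary mode, N9-N8 makes up 1%.

A note on conventions for what follows: charges are IAO charges and bond orders are Wiberg bond orders in the IAO basis, at B3LYP-D3(BJ)/def2-SVP. Bond by bond, N9-H9 has covered 68% of the way to its product bond order at the transition state, and N5-H9 has covered 67% of the way to its product bond order. For the remaining bond, N9-N8 has covered 50% of the way to its product bond order. Over the set, on average the three forming and breaking bonds stand at 62% of their change in bond order. As to where the saddle point sits on the path, the blind forecast that the transition state would be late holds: the saddle point is late.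

Last, the energy. Convention to remember: barriers are counted from the separated molecules; unless something else is named they are given in electronic energy, in the gas phase, at ωB97M-V/def2-TZVP//B3LYP-D3(BJ)/def2-SVP. At the level of the geometry, the cost can be split between the two molecules: the 74.3 kcal/mol of electronic energy to distort partner A, the 6.9 kcal/mol of electronic energy to distort partner B and the electronic interaction energy of 5.2 kcal/mol between them add up to the barrier of 86.4 kcal/mol in electronic energy above the separated molecules at B3LYP-D3(BJ)/def2-SVP in the gas phase. With the refined single-point energy the climb comes out as a barrier of 98.7 kcal/mol in electronic energy above the separated molecules at ωB97M-V/def2-TZVP//B3LYP-D3(BJ)/def2-SVP in the gas phase. Regarding the height, the blind forecast of 72.0 kcal/mol for the barrier in electronic energy above the separated molecules at ωB97M-V/def2-TZVP//B3LYP-D3(BJ)/def2-SVP in the gas phase lies 26.7 kcal/mol under the calculated value.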